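How far along is the new ring bond when this open chain crosses its saddle point? We put the step on the board: `COc1cccc([C:4](=[CH2:8])[N-:5][N+:3]#[C:6]C)c1>>COc1cccc([C:4]2=[N:5][N:3]=[C:6](C)[CH2:8]2)c1`. As drawn, from left to right, this step is a 1,5-electrocyclisation of an N-vinyl nitrile imine.

Let us read the left side slowly. C4 carries the methoxyphenyl ring and holds the methylene carbon C8 by a double bond. C4 also joins N5, which bears the formal negative charge. N5 joins N3, which bears the formal positive charge, and N3 is triply bonded to C6, the carbon with the methyl group. The right side is a five-membered ring. One bond forms, C6-C8. C4-C8 drops to a single bond, N5-C4 rises to a double bond, and C6-N3 ends as a double bond in the drawing.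

So we have questions for the board. How wide is the gap between the two closing carbons at the saddle point? What does each closing end carry? How high is the climb, and where does the step end?

Take the gap. The optimised structure has C6-C8 at 2.42 Å at the transition state, against C6-C8 at 1.50 Å at the product end of the path. The bond orders are of Wiberg's kind, in the IAO basis and the charges are IAO charges, at B3LYP-D3(BJ)/def2-SVP. C6-C8 has made 25% of its change in bond order at the transition state, and we read C6-C8 with a bond order of 0.31. The bonds along the chain stand with C4-C8 with a bond order of 1.51, N5-C4 with a bond order of 1.28 and C6-N3 with a bond order of 2.06. The transition state is early, and the path runs in one stage.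

Now the two closing ends. The calculation places -0.37 e on C8 at the reactant end of the path, beside 0.01 e on C6. Next to these stand -0.38 e on C8 at the transition state and 0.07 e on C6.

On to the height. Energies are given in electronic energy at ωB97M-V/def2-TZVP//B3LYP-D3(BJ)/def2-SVP in the gas phase, unless something else is named, and a barrier is counted from the reactant at its lowest located minimum. The climb to this saddle point comes out as a barrier in electronic energy above the reactant at its lowest located minimum at ωB97M-V/def2-TZVP//B3LYP-D3(BJ)/def2-SVP in the gas phase that comes to 13.6 kcal/mol. Does a continuum of acetonitrile move it? Going from the gas phase to the SMD (solvation model based on density) continuum model of acetonitrile at B3LYP-D3(BJ)/def2-SVP, in electronic energy, moves the barrier, counted from the reactant at its lowest located minimum, by 0.1 kcal/mol, which counts as about the same. And where does the step end? The ring closure comes with a reaction energy of -52.9 kcal/mol in electronic energy between the separate, relaxed molecules of the two sides at ωB97M-V/def2-TZVP//B3LYP-D3(BJ)/def2-SVP in the gas phase.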